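`[NH2:2][NH:6][CH2:9][CH3:4]`

The ring of atoms in which the bonds change has five members at the saddle point, H2, N2, N6, C9 and C4, and they belong to this reaction: `[NH2:2][NH:6][CH2:9][CH3:4]>>[H]/[N:2]=[NH+:6]\[CH2-:9].[CH4:4]`. What changes in this step is this: a carbon-hydrogen bond forms, a carbon-carbon bond breaks, a hydrogen-nitrogen bond breaks and a nitrogen-nitrogen single bond becomes a double bond; the class of this step holds steps that start from one molecule, taken from a public data set and computed anew, that share one pattern of such changes with it. The class takes in which changing bonds share an atom and leaves out all else in a structure; in size the members go up to 10 non-hydrogen atoms. The reactant, `[CH3:4][CH2:9][NH:6][NH2:2]`, is ethylhydrazine, an open chain of four heavy atoms. C4 is the methyl carbon at one end, with three hydrogens of its own. C9 is the methylene carbon, bonded to C4 and to N6. N6 is a secondary nitrogen with one hydrogen, joined by a single bond to N2. N2 is the terminal nitrogen with two hydrogens, and H2 is the one of these that moves. The drawing puts no charge anywhere on this molecule. In the step C9-C4 breaks, N2-H2 breaks and C4-H2 forms. The products are two separate molecules. One is methane, `[CH4:4]`, in which C4 now carries the former H2 as its fourth hydrogen. The other, `[H]/[N:2]=[NH+:6]\[CH2-:9]`, is a chain of three heavy atoms, N2, N6 and C9. In it N6-N2 rises to a double bond, and N2 now bears one hydrogen. N6 bears one hydrogen and a formal positive charge, and C9, a methylene end, bears a formal negative charge. The two barriers are taken from the minimum at the reactant end of the path; one level serves throughout, B3LYP-D3(BJ)/def2-SVP, for geometries and harmonic frequencies too; free energies are for an ideal gas at 1 atm, 298.15 K; in this class one molecule passes through the saddle point. To reach a free energy of activation the electronic barrier is corrected for zero-point energy, for thermal enthalpy and, through minus the temperature times its change, for entropy. This step's barrier is 71.0 kcal/mol in electronic energy and 65.6 kcal/mol in free energy: a correction of -5.4 kcal/mol. By itself the entropy term is -0.4 kcal/mol: on one molecule's way to the saddle point, translation and nearly all rotation stay as they were. Four in five of 51 counted steps of the class show a correction from -6.5 kcal/mol to -4.6 kcal/mol, median -5.5 kcal/mol; this step's correction lies inside that range. An estimate for a further step of the class: its electronic barrier with 5.5 kcal/mol taken off, give or take 1.0 kcal/mol; at least four counted steps in five bear that out. Applied here the rule yields 65.5 kcal/mol, the calculation 65.6 kcal/mol; that leaves 0.1 kcal/mol, which is inside the margin.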